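What does somebody see who has only the drawn structures? The forecaster pictured a single motion around a loop of five atoms. In the reactant `[H]/[O+]=[C-:3]\[O:7][C:5](C)(C)[CH:2](C)O` the hydrogen H2 sits on C2, C2 is joined to C5, C5 to O7, and O7 to C3. C3-H2 forms, C2-H2 breaks and C5-O7 breaks, and the products are `O=CO` and `CC(C)=C(C)O`.

The forecaster reasoned that the hydroxyl group on C2 would push electrons toward C5. It reasoned that the two methyl groups on C5 should steady the positive character expected there as the link to O7 stretches. The forecaster judged the step to be strongly exothermic, and it concluded that the transition state should therefore lie on the reactant side. The bond from C2 to H2 was expected to be stretched only a little at that point. The forecaster thought the bond from C5 to O7 to be the weakest link, so it expected that bond to be elongated further. For the barrier, the forecaster argued that the two oxygen substituents on C3 should keep it from being trivial. It assumed that the help from the hydroxyl group and from the tertiary carbon would keep it under that of an unassisted hydrogen shift.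

What has to be known before any of this can be weighed? To begin with, whether the stationary point is a true saddle point. The optimised structure has a single imaginary frequency of 321i cm-1. Which stretches carry that mode? C3-H2 makes up 45% of the stretching of the three forming and breaking bonds in the imaginary mode, and C5-O7 makes up 33% of the stretching of the three forming and breaking bonds in the imaginary mode.

Where is the hydrogen? The starting geometry shows a C2-H2 distance of 1.10 Å at the reactant end of the path. At the saddle point the calculation finds a C2-H2 distance of 1.21 Å at the transition state. The forecast of 1.22 Å for C2-H2 is 0.01 Å longer than the calculated value and counts as a hit. On the other side of the hydrogen, C2-H2 at the transition state, 1.21 Å, is shorter than C3-H2, 1.67 Å.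

How long has the carbon-oxygen bond become? It starts with a C5-O7 distance of 1.47 Å at the reactant end of the path. The saddle point has a C5-O7 distance of 2.06 Å at the transition state. On this length, the forecast of 1.85 Å for C5-O7 is 0.21 Å shorter than the calculated value.

Lengths alone do not say how much bonding remains, and a measure of bonding has to be named: the charges are IAO charges and the bond orders are of Wiberg's kind, in the IAO basis, at B3LYP-D3(BJ)/def2-SVP. By that measure the bond order of C2-H2 at the transition state, 0.62, is larger than that of C5-O7, 0.34. The new bond to C3 comes with a C3-H2 bond order of 0.27 at the transition state. How much of each change is done? C5-O7 has made 60% of its change in bond order, while C2-H2 has made 32% of its change in bond order. For the third bond, C3-H2 has made 29% of its change in bond order. The three forming and breaking bonds have made 41% of their change in bond order on average. Now the place of the saddle point on the path: the blind forecast that the transition state would be early does not hold: the saddle point is central.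

Does the course of the path show separate phases? Along the path the bonds change in one stage, and along the path C2-H2 and C3-H2 change together.

What remains is the energy, and its convention has to be fixed beforehand: energies are given in electronic energy at M06-2X/def2-TZVP//B3LYP-D3(BJ)/def2-SVP in the gas phase, unless something else is named, and a barrier is counted from the minimum at the reactant end of the path. How much does the step release? The two ends of the path are separated by a -32.0 kcal/mol reaction energy in electronic energy between the minima at the two ends of the path at M06-2X/def2-TZVP//B3LYP-D3(BJ)/def2-SVP in the gas phase. How does the height depend on the method? One answer is a barrier of 23.5 kcal/mol in electronic energy above the minimum at the reactant end of the path at B3LYP-D3(BJ)/def2-SVP in the gas phase. Another is a barrier of 32.3 kcal/mol in electronic energy above the minimum at the reactant end of the path at ωB97M-V/def2-TZVP//B3LYP-D3(BJ)/def2-SVP in the gas phase. The third is a barrier of 33.9 kcal/mol in electronic energy above the minimum at the reactant end of the path at M06-2X/def2-TZVP//B3LYP-D3(BJ)/def2-SVP in the gas phase. Against that value, the blind forecast of 28.0 kcal/mol for the barrier in electronic energy above the minimum at the reactant end of the path at M06-2X/def2-TZVP//B3LYP-D3(BJ)/def2-SVP in the gas phase lies 5.9 kcal/mol under the calculated value.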